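The two reactions differ in one group: the alkyne `C#CCCOC` ends its side chain in a methoxy group, the alkyne `C#CCCOC(C)=O` in an acetoxy group. Both alkynes meet the same partner, `CC(C)/C=[S+]/[O-]`, and the reaction of the methoxymethyl member is `CC(C)/[CH:5]=[S+:9]/[O-:6].COCC[C:1]#[CH:3]>>COCC[C:1]1=[CH:3][C@@H:5](C(C)C)[S:9][O:6]1`. The acetoxymethyl member carries its own side chain on C1 in the same way. C5 bonds to C3 and O6 bonds to C1, so C1, C3, C5, S9 and O6 close into a ring of five atoms, C1-C3 drops from a triple to a double bond, and C5-S9 drops to a single bond. The changed group stands on none of these atoms and next to none of them: C1 carries the chain, two methylene carbons lead away from C1 to an oxygen, and the methyl or acetyl end sits on that oxygen. Does an end group this far from C1 reach the barrier? And does it reach the forming bonds at the transition state, or the charges on the reacting atoms?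

Here the level is ωB97M-V/def2-TZVP//B3LYP-D3(BJ)/def2-SVP in the gas phase, energies are told in electronic energy and a barrier is measured from the separated molecules, save where something else is named. For this pair, going from the acetoxymethyl member to the methoxymethyl member raises the barrier in electronic energy above the separated molecules at ωB97M-V/def2-TZVP//B3LYP-D3(BJ)/def2-SVP in the gas phase by 2.4 kcal/mol, from 19.9 kcal/mol to 22.3 kcal/mol.

Next comes the transition state of each member. By bond order is meant the Wiberg bond order in the IAO basis, by charge the IAO charge, at B3LYP-D3(BJ)/def2-SVP. In the calculation, the transition state is early in both members. The chain stands on C1. The bond to ask about next is O6-C1, and then C5-C3 at the other end of the alkyne. How far has each come, and what charge sits on the atoms they join? Set side by side, the two members are about the same in the share of its change in bond order that C5-C3 has made, the share of its change in bond order that O6-C1 has made, the charge on C5, the charge on O6 and the charge on C1, all at the transition state. Of the two new bonds, at the transition state of the acetoxymethyl member, C5-C3 is further along than O6-C1. Turning to the alkyne's terminal carbon, the calculation finds a charge of -0.24 e on C3 at the transition state of the acetoxymethyl member, beside a charge of -0.26 e on C3 at the transition state of the methoxymethyl member.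

Where does the step end? For the closed ring, the reaction energy in electronic energy between the separate, relaxed molecules of the two sides at ωB97M-V/def2-TZVP//B3LYP-D3(BJ)/def2-SVP in the gas phase for the acetoxymethyl member, -55.2 kcal/mol, and that for the methoxymethyl member, -54.3 kcal/mol, are about the same. A final comparison takes the barriers once more on the geometry's own footing: the barrier in electronic energy above the separated molecules at B3LYP-D3(BJ)/def2-SVP in the gas phase for the acetoxymethyl member, 7.0 kcal/mol, is lower than that for the methoxymethyl member, 11.4 kcal/mol.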